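At the reactant end of the path every bond stands as drawn on the left of the reaction: `C[N+:9](=[CH2:8])[CH-:2]/[C:7](C)=[C:4](/Cl)[CH3:3]>>C[N:9]([CH3:8])/[CH:2]=[C:7](/C)[C:4](Cl)=[CH2:3]`.

In the reactant, N9 carries a methyl group and a formal positive charge. It is double-bonded to the methylene carbon C8 and single-bonded to C2, which carries the formal negative charge. C2 is joined to C7, which bears a methyl group and a double bond to C4. C4 bears the chlorine and the methyl carbon C3, and H3 is one of the three hydrogens on C3.

As drawn, from left to right, this step is a [1,6] shift of hydrogen from a methyl group, cis to the dipole on the far carbon of the vinyl group, to the methylene end of a vinyl azomethine ylide, giving an N-methyl-1-aminodiene.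

The chain from C3 through C4, C7, C2 and N9 to C8 holds six atoms, and H3 leaves one end of this chain and arrives at the other. As drawn, H3-C3 breaks and H3-C8 forms. The drawing also rewrites the chain between them: C3-C4 rises to a double bond, C7-C2 rises to a double bond, C4-C7 drops to a single bond, and N9-C8 drops to a single bond. On the right, C8 has become a methyl group, N9 is neutral and bears two methyl groups and C2, and the chlorine stays on C4.

Unless something else is named, an energy here is an electronic energy at B3LYP-D3(BJ)/def2-SVP in the gas phase and a barrier is counted from the minimum at the reactant end of the path. By bond order is meant the Wiberg bond order in the IAO basis.

Where on the path does the transition state lie? The transition state comes at 45% of the stretch of the path in which the bonds change. The atoms to watch there are H3, C3 and C8, and in the calculation once 45% of the stretch of the path in which the bonds change lies behind, the electronic energy at B3LYP-D3(BJ)/def2-SVP in the gas phase has come to 3.6 kcal/mol above the minimum at the reactant end of the path; H3-C8 measures 1.51 Å (bond order 0.36), H3-C3 measures 1.28 Å (0.58).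

How high is the barrier of this step? The calculation finds a 3.6 kcal/mol barrier above the minimum at the reactant end of the path, in electronic energy at B3LYP-D3(BJ)/def2-SVP in the gas phase. Beside it stands a 6.8 kcal/mol barrier above the minimum at the reactant end of the path, in electronic energy at ωB97M-V/def2-TZVP//B3LYP-D3(BJ)/def2-SVP in the gas phase.

Is this transition state early or late? Early or late is judged here by the bond orders: on average the two forming and breaking bonds have come 35% of their way at the transition state (early under 40%, late over 60%), which makes it early; the place on the way, in per cent of the stretch, is a second measure. The path has a single stage.

What has become of H3-C8 and H3-C3 on the far side of the transition state? In the computed path, once 94% of the stretch of the path in which the bonds change lies behind, the electronic energy at B3LYP-D3(BJ)/def2-SVP in the gas phase has come to 15.1 kcal/mol below the minimum at the reactant end of the path; H3-C8 measures 1.11 Å (bond order 0.88), H3-C3 measures 1.95 Å (0.06).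

At 94% of that stretch the path is not yet at its end: the energy there lies 6.8 kcal/mol above the minimum at the product end of the path. The step as drawn has, in the calculation, a reaction energy of -21.9 kcal/mol between the minima at the two ends of the path, in electronic energy at B3LYP-D3(BJ)/def2-SVP in the gas phase.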